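Start with the groups, as you can read them off the drawing: `Clc1ccc([N:7]=[N+:4]=[N-:6])cc1.CO[C:9]#[CH:1]>>CO[c:9]1[n:7](-c2ccc(Cl)cc2)[n:4][n:6][cH:1]1`. You will see that N7 carries a benzene ring, with a chlorine atom at the ring position opposite. Next to N7 stands N4, the middle nitrogen of the chain, with a formal positive charge, and beyond it N6, the terminal nitrogen, with a formal negative charge. N6 carries no substituent, and you can check that on both sides of the drawing. Now turn to the other partner, `[CH:1]#[C:9]OC`. Here C9 carries a methoxy group through its oxygen, C1 carries one hydrogen, and a triple bond joins the two carbons.

As drawn, from left to right, this step is a 1,3-dipolar cycloaddition of an azide to an alkyne.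

Compare the two sides of the drawing and you find two new bonds, N7-C9 and N6-C1. In the product, `CO[c:9]1[cH:1][n:6][n:4][n:7]1-c1ccc(Cl)cc1`, the methoxy group and the chlorophenyl ring stand on neighbouring ring atoms, C9 and N7. The hydrogen is still in place on C1, and the chlorine is still on its benzene ring. The product as drawn holds a five-membered ring.

Now for the path itself, and a word on what we count along it. Unless something else is named, barriers are counted from the complex of the two partners and given in electronic energy, in the gas phase, at B3LYP-D3(BJ)/def2-SVP. By bond order is meant the Wiberg bond order in the IAO basis, by charge the IAO charge.

On the path, keep your eye on two pairs of atoms, N7 with C9 and N6 with C1. 1% of the way along the stretch of the path in which the bonds change, the electronic energy at B3LYP-D3(BJ)/def2-SVP in the gas phase lies 13.0 kcal/mol above the complex of the two partners; N7-C9 measures 2.42 Å (bond order 0.07), N6-C1 measures 2.57 Å (0.06).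

Where does the transition state lie? The transition state comes at 30% of the stretch of the path in which the bonds change.

How high does it stand? The calculation finds a barrier that comes to 19.0 kcal/mol in electronic energy above the complex of the two partners at B3LYP-D3(BJ)/def2-SVP in the gas phase. Beside it stands a barrier that comes to 23.4 kcal/mol in electronic energy above the complex of the two partners at ωB97M-V/def2-TZVP//B3LYP-D3(BJ)/def2-SVP in the gas phase.

How far have the bond changes come at that saddle point? Judged by how far the bond changes have come at the transition state, 21% on average (under 40% early, over 60% late), the transition state is early; the per cent of the stretch says where it lies on the way, which is another measure.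

Along the path the bonds change in one stage.

Now go back to your two pairs of atoms, N7 with C9 and N6 with C1, and read them once again on the product side of the saddle point. 97% of the way along the stretch of the path in which the bonds change, the electronic energy at B3LYP-D3(BJ)/def2-SVP in the gas phase lies 52.7 kcal/mol below the complex of the two partners; N7-C9 measures 1.49 Å (bond order 1.10), N6-C1 measures 1.40 Å (1.26). The point at 97% of that stretch is not the path's end: its energy stands 17.7 kcal/mol above the minimum at the product end of the path. The calculation gives a reaction energy that comes to -70.4 kcal/mol in electronic energy between the minima at the two ends of the path at B3LYP-D3(BJ)/def2-SVP in the gas phase.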